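Start with what sits on the reacting atoms in this reaction: `c1ccc([N-:3][N+:5]#[CH:1])cc1.C[CH:9]=[O:2]>>C[C@@H:9]1[N:3](c2ccccc2)[N:5]=[CH:1][O:2]1`. As drawn, from left to right, this step is a 1,3-dipolar cycloaddition of a nitrile imine to a carbonyl group. What do you find on the nitrile imine, `c1ccc([N-:3][N+:5]#[CH:1])cc1`? A phenyl group stands on N3, which carries the formal negative charge. N3 is joined to N5, which carries the formal positive charge, and N5 is joined by a triple bond to C1, whose one other neighbour is a hydrogen. And what do you find on the aldehyde, `C[CH:9]=[O:2]`? This is acetaldehyde: C9 bears a methyl group and a hydrogen, and O2 is joined to it by a double bond. Which bonds change on the way to `C[C@@H:9]1[N:3](c2ccccc2)[N:5]=[CH:1][O:2]1`? Two bonds form, C1-O2 and N3-C9. O2-C9 drops to a single bond, and C1-N5, triple in the reactant as drawn, is double in the product. The product is a five-membered ring of C9, N3, N5, C1 and O2, and it carries no formal charges. C9 is a stereocentre there, with its methyl group, its hydrogen, O2 and N3 around it. The zero of every barrier is the separated molecules; the level is B3LYP-D3(BJ)/def2-SVP throughout, and the kind of energy is electronic; the structures are the gas-phase ones throughout, and a solvent model is laid on them in single-point calculations. The barrier of this step is 3.7 kcal/mol in the gas phase, 5.1 kcal/mol in a conductor-like polarizable continuum model of toluene, a shift of +1.4 kcal/mol with the change of medium. Looking at all 60 counted steps of this class, the same change of medium shifts the barrier by +1.6 kcal/mol in the median, and by +0.9 kcal/mol to +2.1 kcal/mol in eight of ten; this step, itself counted, lies within that span. If a further step of this class is in question, its barrier in the gas phase plus 1.6 kcal/mol stands for the one in the conductor-like model of toluene, in most cases within 0.7 kcal/mol, the farthest that the span runs from its median; the margin takes up the spread of the shift: how near a continuum model comes to a real solvent is another matter. With this step's own numbers the rule reads 3.7 kcal/mol plus 1.6 kcal/mol, or 5.3 kcal/mol, and the calculation in the conductor-like model of toluene has 5.1 kcal/mol, so that 0.2 kcal/mol lies between the two, inside the margin; with nothing added the gap would be 1.4 kcal/mol.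

How often such an estimate holds was counted on some computed cases of the class; for further cases it may hold less often.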